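On seeing `C[C:5](=O)[CH2:6][NH:4][NH:7]C(N)=O` beside `[NH:4]=[CH2:6]` and `C[C:5](=O)[NH:7]C(N)=O`, the forecaster thought of an exchange of bonds around a small ring. What do the drawn structures themselves say? N7-C5 forms, C6-C5 breaks and N7-N4 breaks. The four reacting atoms make a ring of four at the transition state, and the product side consists of two molecules.

How high should such a step stand? The forecaster reasoned that a square arrangement of breaking and forming bonds would be costly and that the orbital overlap in it would be poor. It thought that the carbonyl group on C5 would make that carbon ready to take up the lone pair of N7. It reasoned that the lone pair on N4 would help as N7 departs. The forecaster judged that the urea carbonyl group on N7 would work against the step. The forecaster concluded that the barrier would remain costly even with the softening it had argued for.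

How stretched should the breaking bonds be? The forecaster pictured both as well stretched but not severed. It thought the nitrogen-nitrogen bond the weaker one and expected it to be somewhat less elongated than the carbon-carbon bond. The forecaster assumed that bond making and bond breaking would run roughly evenly, so the transition state should be central.

What has to be known before any number is taken up is whose it is and how it was obtained.

The RGD1 data set reports no path followed from this saddle point at a DFT level; it assigned the saddle point to this reaction with a trained classifier. The saddle point and the energies are the set's: electronic energies at B3LYP-D3/TZVP in the gas phase, each side as the set optimised it, each molecule on its own. Ours, at B3LYP-D3(BJ)/def2-SVP on the set's geometries, are the bond orders (Wiberg, IAO basis) and the IAO charges.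

The geometry of the ring is the first thing to ask about. The saddle point shows lengths of 1.80 Å for N7-C5 and 1.87 Å for C6-C5 and 1.98 Å for N7-N4 at the transition state. The forecaster's guess that the nitrogen-nitrogen bond would be less elongated than the carbon-carbon bond does not hold. What do those distances mean in terms of bonding? The calculation gives N7-C5 with a bond order of 0.57, C6-C5 with a bond order of 0.52 and N7-N4 with a bond order of 0.46. The fourth edge of the ring is C6-N4, and there the calculation gives C6-N4 with a bond order of 1.32. On the two breaking bonds: the bond order of N7-N4 at the transition state, 0.46, is smaller than that of C6-C5, 0.52.

How far has each bond changed at this one picture? On the shares: N7-C5 has made 50% of its change in bond order at the transition state, C6-C5 has made 46% of its change in bond order, and N7-N4 has made 55% of its change in bond order. On the average: the three forming and breaking bonds have made 50% of their change in bond order on average. The calculation also gives a synchronicity of 0.95 at the transition state.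

Where does the charge sit in the ring? The calculation puts 0.44 e on C5 at the transition state and -0.38 e on N7.

Now the energies. The calculation gives a barrier above the reactant that comes to 63.5 kcal/mol. For the two sides it gives a reaction energy of -17.5 kcal/mol. For the way back it gives a reverse barrier above the separate products that comes to 81.1 kcal/mol.

That leaves the verdicts, item by item. On the carbon-carbon bond: the blind forecast of 2.10 Å for C6-C5 at the transition state came out 0.23 Å too long. On the nitrogen-nitrogen bond: the forecast of 1.85 Å for N7-N4 came out 0.13 Å too short, which counts as a hit. On the place of the saddle point: the blind forecast that the transition state would be central holds: the saddle point is central. On the height: the blind forecast of 42.0 kcal/mol for the barrier came out 21.5 kcal/mol too low.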